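What sits around the reacting atoms? Here is the step as drawn: `C[Si](C)(C)Oc1cccc[c:9]1[C:3](=O)[N:5]=[N+:2]=[N-:7]>>C[Si](C)(C)Oc1cccc[c:9]1[N:5]=[C:3]=O.[N:2]#[N:7]`. C3 carries the carbonyl oxygen and stands between the ring carbon C9 and the three-nitrogen chain N5, N2, N7. The ring carbon next to C9 bears the oxygen of the trimethylsilyl ether. The drawing also says which bonds must change: C9-N5 forms, C9-C3 breaks and N5-N2 breaks, while C3-N5 rises to a double bond and N2-N7 to a triple bond. N2 and N7 leave as the nitrogen molecule on the right.

The step drawn here, read from left to right, is a Curtius rearrangement.

The saddle point and the minima on both sides were optimised at B3LYP-D3(BJ)/def2-SVP, and every other level here is a single point on those geometries. How high is the barrier at each level? How far apart do the numbers for this one saddle point lie? Unless something else is named, an energy here is an electronic energy at B3LYP-D3(BJ)/def2-SVP in the gas phase, and a barrier is counted from the minimum at the reactant end of the path.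

Begin with the two levels that share a functional and differ in basis set. Set against B3LYP-D3(BJ)/def2-SVP, M06-2X/6-311+G(d,p)//B3LYP-D3(BJ)/def2-SVP lowers the barrier, counted from the minimum at the reactant end of the path, by 5.3 kcal/mol, both in electronic energy in the gas phase. For the second of this pair, set against B3LYP-D3(BJ)/def2-SVP, M06-2X/def2-TZVP//B3LYP-D3(BJ)/def2-SVP lowers the barrier, counted from the minimum at the reactant end of the path, by 3.9 kcal/mol, both in electronic energy in the gas phase. Next comes the level that keeps the basis set of the geometry's own level: set against B3LYP-D3(BJ)/def2-SVP, PBE0-D3(BJ)/def2-SVP//B3LYP-D3(BJ)/def2-SVP raises the barrier, counted from the minimum at the reactant end of the path, by 4.8 kcal/mol, both in electronic energy in the gas phase. Two levels remain, and they share a basis set. For the first of them, set against B3LYP-D3(BJ)/def2-SVP, ωB97M-V/def2-TZVP//B3LYP-D3(BJ)/def2-SVP lowers the barrier, counted from the minimum at the reactant end of the path, by 8.2 kcal/mol, both in electronic energy in the gas phase. For the second, set against B3LYP-D3(BJ)/def2-SVP, ωB97X-D/def2-TZVP//B3LYP-D3(BJ)/def2-SVP lowers the barrier, counted from the minimum at the reactant end of the path, by 3.8 kcal/mol, both in electronic energy in the gas phase.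

Now the barriers themselves, beginning at the geometry's own level, where the step faces a 38.1 kcal/mol barrier in electronic energy above the minimum at the reactant end of the path at B3LYP-D3(BJ)/def2-SVP in the gas phase. The first of the pair gives the step a 32.8 kcal/mol barrier in electronic energy above the minimum at the reactant end of the path at M06-2X/6-311+G(d,p)//B3LYP-D3(BJ)/def2-SVP in the gas phase. The second of the pair gives it a 34.3 kcal/mol barrier in electronic energy above the minimum at the reactant end of the path at M06-2X/def2-TZVP//B3LYP-D3(BJ)/def2-SVP in the gas phase. The level after them has a 43.0 kcal/mol barrier in electronic energy above the minimum at the reactant end of the path at PBE0-D3(BJ)/def2-SVP//B3LYP-D3(BJ)/def2-SVP in the gas phase. The closing two levels in the series have a 30.0 kcal/mol barrier in electronic energy above the minimum at the reactant end of the path at ωB97M-V/def2-TZVP//B3LYP-D3(BJ)/def2-SVP in the gas phase and a 34.3 kcal/mol barrier in electronic energy above the minimum at the reactant end of the path at ωB97X-D/def2-TZVP//B3LYP-D3(BJ)/def2-SVP in the gas phase.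

What about the far end of the path, with the isocyanate and the nitrogen molecule formed? The series opens again at the geometry's own level, with a reaction energy of -50.9 kcal/mol in electronic energy between the minima at the two ends of the path at B3LYP-D3(BJ)/def2-SVP in the gas phase. The shared-functional pair comes out with a reaction energy of -59.6 kcal/mol in electronic energy between the minima at the two ends of the path at M06-2X/6-311+G(d,p)//B3LYP-D3(BJ)/def2-SVP in the gas phase and a reaction energy of -58.2 kcal/mol in electronic energy between the minima at the two ends of the path at M06-2X/def2-TZVP//B3LYP-D3(BJ)/def2-SVP in the gas phase. The level after them has a reaction energy of -46.6 kcal/mol in electronic energy between the minima at the two ends of the path at PBE0-D3(BJ)/def2-SVP//B3LYP-D3(BJ)/def2-SVP in the gas phase. The series closes with a reaction energy of -59.0 kcal/mol in electronic energy between the minima at the two ends of the path at ωB97M-V/def2-TZVP//B3LYP-D3(BJ)/def2-SVP in the gas phase and a reaction energy of -56.1 kcal/mol in electronic energy between the minima at the two ends of the path at ωB97X-D/def2-TZVP//B3LYP-D3(BJ)/def2-SVP in the gas phase.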